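Read the structures before trusting any number. The reactant `O=C[C@H]1C[C@H:1]1[C:5]#[N:9]` is a cyclopropane with two substituents on neighbouring ring carbons: a formyl group on one, a cyano group on the other. C1 is the ring carbon that carries the cyano group, and it is joined to that group through the carbon C5; N9 is the outer end. In the product `O=C[C@H]1C[C@H:1]1[N+:9]#[C-:5]` the same two atoms are still there, turned round: C1 is now joined to N9, which bears a formal positive charge, and C5 is the outer end with a formal negative charge. So two bonds change. C1-C5 breaks, and C1-N9 forms. The formyl group and the cyclopropane ring are drawn the same on both sides.

What does the saddle point look like? C1, C5 and N9 are the reacting atoms, and at the saddle point they form a ring of three atoms. Its geometry, and those of the minima on both sides, were optimised at B3LYP-D3(BJ)/def2-SVP; every other level is a single point on these geometries.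

What has to be known next? How high is the climb, and how does the number move when the level changes? A convention comes in front of any energy: unless something else is named, an energy here is an electronic energy at B3LYP-D3(BJ)/def2-SVP in the gas phase, and a barrier is counted from the minimum at the reactant end of the path.

For the climb itself, the calculation gives the following: with the saddle point and the minima on both sides kept as optimised at B3LYP-D3(BJ)/def2-SVP, the barrier in electronic energy above the minimum at the reactant end of the path in the gas phase comes to 62.3 kcal/mol at M06-2X/def2-TZVP, 61.4 kcal/mol at ωB97M-V/def2-TZVP and 65.7 kcal/mol at B3LYP-D3(BJ)/def2-SVP.

And where does the path end, relative to its start? At the geometry's own level the calculation gives a reaction energy of 20.8 kcal/mol in electronic energy between the minima at the two ends of the path at B3LYP-D3(BJ)/def2-SVP in the gas phase. The next functional gives a reaction energy of 21.2 kcal/mol in electronic energy between the minima at the two ends of the path at M06-2X/def2-TZVP//B3LYP-D3(BJ)/def2-SVP in the gas phase. The remaining one gives a reaction energy of 21.5 kcal/mol in electronic energy between the minima at the two ends of the path at ωB97M-V/def2-TZVP//B3LYP-D3(BJ)/def2-SVP in the gas phase.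

How far does each of the other levels move the barrier from the geometry's own value? According to the calculation, going from B3LYP-D3(BJ)/def2-SVP to M06-2X/def2-TZVP//B3LYP-D3(BJ)/def2-SVP, in electronic energy in the gas phase, lowers the barrier, counted from the minimum at the reactant end of the path, by 3.5 kcal/mol. For the other functional, going from B3LYP-D3(BJ)/def2-SVP to ωB97M-V/def2-TZVP//B3LYP-D3(BJ)/def2-SVP, in electronic energy in the gas phase, lowers the barrier, counted from the minimum at the reactant end of the path, by 4.4 kcal/mol.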